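`CC[C:4](=[C:3]=[O:9])[C:7](C)=[O:6].CS(=O)(=O)/[N:1]=[CH:2]/C`

Which bonds change when an acylketene meets a sulfonyl imine, and how high is the barrier of that step? The ketene carbon C3 stands between O9 and C4, with a double bond to each. C4 carries an ethyl group and the acetyl carbon C7, and C7 carries a methyl group and, by a double bond, O6. In the partner, C2 carries a methyl group and one hydrogen and is doubly bonded to N1, and N1 carries the methanesulfonyl group. The reaction as drawn is `CC[C:4](=[C:3]=[O:9])[C:7](C)=[O:6].CS(=O)(=O)/[N:1]=[CH:2]/C>>CC[C:4]1=[C:7](C)[O:6][C@@H:2](C)[N:1](S(C)(=O)=O)[C:3]1=[O:9]`.

Read along the ketene, O6, C7, C4 and C3 make a chain of four atoms with a double bond at each end and a single bond in the middle. The imine offers a unit of two atoms, C2 and N1, joined by one double bond. A chain of four and a unit of two close a ring of six when their ends meet, so O6-C2 and C3-N1 form. Two bonds form in this way. Inside the ring, the drawn double bonds O6-C7, C4-C3 and C2-N1 each drop to a single bond, and C7-C4 rises to a double bond. No bond breaks outright, no hydrogen moves and no atom leaves: the product `CC[C:4]1=[C:7](C)[O:6][C@@H:2](C)[N:1](S(C)(=O)=O)[C:3]1=[O:9]` holds every atom of both partners. Its ring runs through C3, C4, C7, O6, C2 and N1, and O9 is the carbonyl oxygen on C3. C2 now bears four different groups: O6, N1, its methyl group and its hydrogen. The ethyl group on C4, the methyl group on C7 and the sulfonyl group on N1 stay where they were drawn, outside the ring.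

Energies are electronic, at B3LYP-D3(BJ)/def2-SVP; the barrier is counted from the complex of the two partners; each number in a solvent rests on single points at the gas-phase geometries and is set against the gas phase; 0.5 kcal/mol or less counts as about the same. The calculation finds a barrier of 11.7 kcal/mol in the gas phase for this step. In the conductor-like model acetonitrile raises the barrier by 0.3 kcal/mol and toluene raises it by 0.2 kcal/mol: both count as about the same as in the gas phase. In SMD acetonitrile lowers the barrier by 0.4 kcal/mol and toluene lowers it by 0.7 kcal/mol: the first counts as about the same as in the gas phase. For toluene SMD leaves the barrier 0.9 kcal/mol below the conductor-like model's, the larger of the two gaps between the models. Charges are IAO charges. The labelled atoms are N1 and C2 of the imine and C3, C4, C7, O6 and O9 of the ketene, and at them O6-C2 and C3-N1 form, C7-C4 rises to a double bond, and O6-C7, C4-C3 and C2-N1 each drop to a single bond. At the transition state the labelled atoms bear about as much charge, signs aside, as at the reactant end of the path. Take 100 steps computed alike whose labelled atoms bear about as much charge, signs aside, at the transition state: acetonitrile in the conductor-like model lowers the barrier in 46 of them, leaves it about the same in 36 and raises it in 18; this step is among the 36 with about the same barrier; in SMD acetonitrile leaves this step's barrier about the same.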